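Student: What does the second molecule actually do in this step, and what does the whole passage cost?

Tutor: Let us begin with the drawing and read it slowly, label by label: `O=C(O)C[C:5](=[O:9])[OH:2].[OH2:3]>>O=C(O)C[C:5]([OH:9])=[O:2].[OH2:3]`. Partner A is `O=C(O)CC(=O)O`, which bears O2, H2, C5 and O9, and partner B is `[OH2:3]`, which bears O3 and H3. The step drawn here, read from left to right, is a tautomerisation by a 1,3-proton shift over one relay molecule. The molecules on the two sides of this step are the same, though a proton has changed places: the step is degenerate.

Now read the labels from left to right. On the left, C5 carries O2, which bears H2, and C5 is double-bonded to O9. On the right, O2 has lost H2, and O9 bears the former H3, a hydrogen that began on the water molecule. So two bonds form, H2-O3 and O9-H3, and two break, H2-O2 and O3-H3. O2-C5 rises to a double bond, and C5-O9 drops to a single bond. Next to C5 sits a methylene group carrying the second carboxyl group, and that part of the molecule is drawn alike on both sides.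

That drawing leaves several questions open. Does one proton cross alone and leave an intermediate behind it, or do both cross in a single passage? How far has each bond come at the top of the path? Does charge pass from one partner to the other? And how high is the climb?

Take the shape of the path to begin with: the path runs in one stage. The saddle point shows 1.09 Å for H2-O3 and 1.42 Å for O9-H3 and 1.42 Å for H2-O2 and 1.09 Å for O3-H3 at the transition state. By bond order is meant the Wiberg bond order in the IAO basis, by charge the IAO charge, at B3LYP-D3(BJ)/ma-def2-SVP (with p functions on hydrogen). Around H2, the calculation has a bond order of 0.28 for H2-O2 at the transition state and a bond order of 0.57 for H2-O3. Around H3, it has a bond order of 0.57 for O3-H3 and a bond order of 0.28 for O9-H3. The two carbon-oxygen bonds on C5 show a bond order of 1.45 for O2-C5 and a bond order of 1.45 for C5-O9.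

How far has each bond travelled along its own change? H2-O3 has covered 60% of the way to its product bond order, while O9-H3 has covered 41% of the way to its product bond order. For the pair around O3, at the transition state, O3-H3 is less advanced than H2-O3. On average the four forming and breaking bonds stand at 50% of their change in bond order at the transition state, and the transition state is central.

Which way does the charge go? Partner B has given up 0.20 e of charge at the transition state, and partner A has taken up 0.20 e of charge at the transition state.

Now for the cost, which needs a convention. Unless something else is named, an energy here is an electronic energy at ωB97X-D/def2-TZVP on geometries from B3LYP-D3(BJ)/ma-def2-SVP (with p functions on hydrogen) in a conductor-like polarizable continuum model of water, and a barrier is counted from the complex of the two partners; the geometries were optimised in that medium too. What does it take to bend each partner into its shape at the top? The electronic distortion energy of partner A at B3LYP-D3(BJ)/ma-def2-SVP (with p functions on hydrogen) in a conductor-like polarizable continuum model of water, 47.4 kcal/mol, is larger than that of partner B, 7.3 kcal/mol. How high is the climb from the complex? The calculation arrives at a barrier of 13.9 kcal/mol in electronic energy above the complex of the two partners at ωB97X-D/def2-TZVP//B3LYP-D3(BJ)/ma-def2-SVP (with p functions on hydrogen) in a conductor-like polarizable continuum model of water. Where does the step end? The path closes with a reaction energy in electronic energy between the minima at the two ends of the path at ωB97X-D/def2-TZVP//B3LYP-D3(BJ)/ma-def2-SVP (with p functions on hydrogen) in a conductor-like polarizable continuum model of water that comes to 0.0 kcal/mol.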